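What do the drawn structures settle before any number is asked for? In `CC(=O)[C:3]([CH:4]=[CH2:1])=[CH2:2].CC/[CH:8]=[N:9]/C>>CC[C@H:8]1[CH2:1][CH:4]=[C:3](C(C)=O)[CH2:2][N:9]1C`, an acetyl group sits on C3, right beside the methylene end C2, and the other end C1 hangs on C4. The imine carbon C8 bears an ethyl group and the imine nitrogen N9 bears a methyl group. As drawn, from left to right, this step is a hetero-Diels-Alder reaction of a diene with a heterodienophile. Two bonds form, C1-C8 and C2-N9. C4-C3 rises to a double bond. C1-C4, C3-C2 and C8-N9 each drop to a single bond. The product, `CC[C@H]1CC=C(C(C)=O)CN1C`, is drawn as a six-membered ring.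

What can be said of the climb from the structures alone? The forecaster reasoned that the acetyl group draws electron density from the diene most strongly at C2 and that N9 would attack there through its lone pair. It reasoned that the carbon-nitrogen double bond is a poor pi partner and that the barrier would be raised by it. The forecaster reasoned that trading two pi bonds for two sigma bonds should make the step run downhill. It reasoned that the product would keep its conjugation through C4 and C3. It thought that a carbon-nitrogen pi bond would be given up less willingly than a carbon-carbon one.

A sceptic next asks what a quoted energy stands for: unless the sentence names something else, read every energy as electronic energy at ωB97M-V/def2-TZVP on geometries from B3LYP-D3(BJ)/def2-SVP in the gas phase and every barrier as measured from the separated molecules. The saddle point then sits at a 15.2 kcal/mol barrier at ωB97M-V/def2-TZVP//B3LYP-D3(BJ)/def2-SVP in the gas phase, in electronic energy, above the separated molecules. The blind forecast of 24.0 kcal/mol for the barrier in electronic energy above the separated molecules at ωB97M-V/def2-TZVP//B3LYP-D3(BJ)/def2-SVP in the gas phase lies 8.8 kcal/mol over the calculated value.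

Is bare electronic energy the right kind to quote? Zero-point energy is the first correction to test, and with it the calculation has a 17.2 kcal/mol barrier at ωB97M-V/def2-TZVP//B3LYP-D3(BJ)/def2-SVP in the gas phase, in electronic energy with zero-point energy, above the separated molecules. Enthalpy comes next, with a 16.6 kcal/mol barrier at ωB97M-V/def2-TZVP//B3LYP-D3(BJ)/def2-SVP in the gas phase, in enthalpy, above the separated molecules. Free energy brings a 30.4 kcal/mol barrier at ωB97M-V/def2-TZVP//B3LYP-D3(BJ)/def2-SVP in the gas phase, in free energy (harmonic, 1 atm), above the separated molecules.

What of the soft vibrations? The treatment of low modes after Grimme gives each vibration an entropy between that of a harmonic oscillator and that of a free rotor, closer to the rotor the softer the vibration, and it leaves zero-point energy and enthalpy harmonic. This treatment yields a 30.8 kcal/mol barrier at ωB97M-V/def2-TZVP//B3LYP-D3(BJ)/def2-SVP in the gas phase, in free energy (low modes after Grimme, 1 atm), above the separated molecules. The standard state remains to be tested, and there the calculation has a 28.5 kcal/mol barrier at ωB97M-V/def2-TZVP//B3LYP-D3(BJ)/def2-SVP in the gas phase, in free energy (harmonic, 1 M), above the separated molecules, and beside it a 28.9 kcal/mol barrier at ωB97M-V/def2-TZVP//B3LYP-D3(BJ)/def2-SVP in the gas phase, in free energy (low modes after Grimme, 1 M), above the separated molecules.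

How much hangs on the choice of method? On the geometries optimised at B3LYP-D3(BJ)/def2-SVP, the saddle point's and those of the minima on both sides, the barrier in electronic energy above the separated molecules in the gas phase comes to 9.6 kcal/mol at B3LYP-D3(BJ)/def2-SVP, 12.4 kcal/mol at M06-2X/6-311+G(d,p), 9.7 kcal/mol at PBE0-D3(BJ)/def2-TZVP, 12.0 kcal/mol at ωB97X-D/def2-SVP and 15.2 kcal/mol at ωB97M-V/def2-TZVP. Taken one at a time, going from B3LYP-D3(BJ)/def2-SVP to M06-2X/6-311+G(d,p)//B3LYP-D3(BJ)/def2-SVP, in electronic energy in the gas phase, raises the barrier, counted from the separated molecules, by 2.8 kcal/mol. Going from B3LYP-D3(BJ)/def2-SVP to ωB97X-D/def2-SVP//B3LYP-D3(BJ)/def2-SVP, in electronic energy in the gas phase, raises the barrier, counted from the separated molecules, by 2.4 kcal/mol. Going from B3LYP-D3(BJ)/def2-SVP to PBE0-D3(BJ)/def2-TZVP//B3LYP-D3(BJ)/def2-SVP, in electronic energy in the gas phase, moves the barrier, counted from the separated molecules, by 0.1 kcal/mol: the two values count as about the same.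

Where does the step lead? The step has a reaction energy of -37.5 kcal/mol at ωB97M-V/def2-TZVP//B3LYP-D3(BJ)/def2-SVP in the gas phase, in electronic energy, between the separate, relaxed molecules of the two sides. The blind forecast of -32.0 kcal/mol for the reaction energy in electronic energy between the separate, relaxed molecules of the two sides at ωB97M-V/def2-TZVP//B3LYP-D3(BJ)/def2-SVP in the gas phase lies 5.5 kcal/mol over the calculated value. The path shows a reaction energy of -29.3 kcal/mol at ωB97M-V/def2-TZVP//B3LYP-D3(BJ)/def2-SVP in the gas phase, in electronic energy, between the minima at the two ends of the path. It also carries a reaction energy of -28.3 kcal/mol at B3LYP-D3(BJ)/def2-SVP in the gas phase, in electronic energy, between the minima at the two ends of the path.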